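Question: for the step `[CH:9]#[N+:3][NH-:5].c1ccc(/[CH:7]=[N:2]/c2ncco2)cc1>>c1ccc([C@@H:7]2[NH:5][N:3]=[CH:9][N:2]2c2ncco2)cc1`, how far does the barrier differ from one level of theory to another?

Two bonds have to be made, C9-N2 and N5-C7, and none has to be broken outright. N2-C7 drops to a single bond. C9-N3 is drawn triple on the left and double on the right. In the three-atom unit, C9 is the carbon end, N3 carries the formal positive charge, and N5 carries the formal negative charge and a hydrogen. The imine supplies C7, which bears the phenyl ring, and N2, which bears the oxazole ring. The product holds a five-membered ring made up of C7, N5, N3, C9 and N2.

As drawn, from left to right, this step is a 1,3-dipolar cycloaddition of a nitrile imine to an imine.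

At the saddle point the reacting atoms form a ring of five atoms. That saddle point and the minima on both sides were optimised at B3LYP-D3(BJ)/def2-SVP, and the other two levels are single points on those geometries. What does each of these levels do to the barrier, and how high is the barrier at each one? Barriers are counted from the separated molecules; unless something else is named they are given in electronic energy, in the gas phase, at B3LYP-D3(BJ)/def2-SVP.

Of the two single-point levels, the one that keeps the basis set comes first. Set against B3LYP-D3(BJ)/def2-SVP, PBE0-D3(BJ)/def2-SVP//B3LYP-D3(BJ)/def2-SVP moves the barrier, counted from the separated molecules, by 0.7 kcal/mol, which counts as about the same, both in electronic energy in the gas phase. The second single-point level uses another functional and another basis set. Set against B3LYP-D3(BJ)/def2-SVP, ωB97X-D/def2-TZVP//B3LYP-D3(BJ)/def2-SVP raises the barrier, counted from the separated molecules, by 5.1 kcal/mol, both in electronic energy in the gas phase.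

With both shifts stated, the barriers themselves come in the same order of levels. With the saddle point and the minima on both sides kept as optimised at B3LYP-D3(BJ)/def2-SVP, the barrier in electronic energy above the separated molecules in the gas phase comes to 3.5 kcal/mol at B3LYP-D3(BJ)/def2-SVP, 2.8 kcal/mol at PBE0-D3(BJ)/def2-SVP and 8.6 kcal/mol at ωB97X-D/def2-TZVP.

That leaves the two ends of the step: what separates the product from the two reactants in energy? The calculation arrives at a reaction energy in electronic energy between the separate, relaxed molecules of the two sides at B3LYP-D3(BJ)/def2-SVP in the gas phase that comes to -54.8 kcal/mol. Beside it stands a reaction energy in electronic energy between the separate, relaxed molecules of the two sides at PBE0-D3(BJ)/def2-SVP//B3LYP-D3(BJ)/def2-SVP in the gas phase that comes to -63.9 kcal/mol. The third entry is a reaction energy in electronic energy between the separate, relaxed molecules of the two sides at ωB97X-D/def2-TZVP//B3LYP-D3(BJ)/def2-SVP in the gas phase that comes to -58.2 kcal/mol.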